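Look at what sits on the reacting atoms in the reaction as drawn: `C(C)O[C:2](=[CH2:3])c1nc(N)nc2n(cnc12)[C@@H]1O[C@H](CO)[C@H]([C@@]1(C)O)O.C1[CH:9]CCCC1>>C1C[CH:9]([CH2:3][C:2](OCC)c2c3c(n([C@H]4[C@@](C)([C@H](O)[C@H](O4)CO)O)cn3)nc(N)n2)CCC1`. C2 carries an ethoxy group and a fused ring system full of nitrogen. That ring system bears an amino group and, on one ring nitrogen, an oxygen-containing ring with its hydroxyl groups. And C3? It is a methylene end, with two hydrogens and its double bond to C2. The cyclohexyl radical is a six-membered ring. Its radical carbon is C9.

The step is an addition of a carbon radical at the methylene end of a vinyl arene.

Which bonds change, then? C3-C9 forms, and C3-C2 turns into a single bond. Does anything break? Nothing does. In the product, C2 is the radical carbon, and it keeps the ethoxy group and the ring system.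

Now you have some open questions. How far apart are C3 and C9 in the transition state? How much has the double bond stretched there? How large is the barrier, and where does the step finish?

Take the distances. In the substrate you find C3-C2 at 1.33 Å at the path's reactant end. The transition state has C3-C9 of length 2.42 Å at the saddle point and a C3-C2 distance of 1.35 Å in the transition structure. The optimised product has C3-C9 at 1.55 Å at the end of the path and a C3-C2 distance of 1.49 Å at the path's end.

Now for the energies: the zero is the partners' complex, in gas-phase electronic energy. Behind the energies and coordinates stands the neural network potential OrbMol v2. So how high is the climb? This step has a barrier that comes to 8.6 kcal/mol. And where does it finish? The calculation puts it at a reaction energy of -30.6 kcal/mol between the two end minima. The barrier is counted from one conformer and arrangement of the partners, and a lower one is not ruled out. The potential was trained to match ωB97M-V/def2-TZVPD.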